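`O=[C:7]=[CH:2]Br.C1COC(C[CH:9]=[O:1])O1`

The bromine sits on C2 of `O=[C:7]=[CH:2]Br`, and C2 is joined by a double bond to C7, which in turn carries a doubly bonded oxygen. In `C1COC(C[CH:9]=[O:1])O1` the reacting end is an aldehyde: C9 holds O1 by a double bond, and it also holds one hydrogen and a methylene group. That methylene leads on to a five-membered ring with two oxygens, the dioxolane. Neither the bromine nor the dioxolane ring carries a bond that changes.

What must happen between these two molecules? C2-C9 forms and C7-O1 forms, while C2-C7 drops to a single bond and C9-O1 drops to a single bond. Written with its labels, the reaction is `O=[C:7]=[CH:2]Br.C1COC(C[CH:9]=[O:1])O1>>O=[C:7]1[C@@H:2](Br)[C@H:9](CC2OCCO2)[O:1]1`. The product carries a four-membered lactone ring, with bromine on one ring carbon and the chain with the dioxolane on the next.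

Where, then, is the fork? Both paths make the same bonds, and they part only in the relative configuration of the ring carbons C2 and C9. The trans lactone path ends in `O=C1O[C@@H](CC2OCCO2)[C@@H]1Br`, and the cis lactone path ends in `O=C1O[C@H](CC2OCCO2)[C@@H]1Br`.

Which of the two should have the lower barrier? The forecaster pictured the aldehyde sliding over the ketene with O1 above C7 and C9 above C2. The forecaster reasoned that this approach would rotate most easily into a closed ring with bromine and the chain on the same side. It argued that the cis lactone would then be reached through the less twisted transition structure. The forecaster thought that the trans path would force the chain over the ketene carbonyl region, and that this would cost something in the contact between O1 and C7 and in the closure of C2-C9. It judged that bromine and a chain of one methylene with a remote acetal would repel each other mildly in the cis arrangement. The forecaster expected that the cis lactone path would have the lower barrier, and it guessed a definite gap between the two.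

The level is ωB97M-V/def2-TZVP//B3LYP-D3(BJ)/def2-SVP in the gas phase and the energies are given in electronic energy, unless something else is named; a barrier is counted from the separated molecules. The blind forecast that the cis lactone path would have the lower barrier does not hold: the barrier in electronic energy above the separated molecules at ωB97M-V/def2-TZVP//B3LYP-D3(BJ)/def2-SVP in the gas phase on the trans lactone path, 15.8 kcal/mol, is lower than that on the cis lactone path, 19.9 kcal/mol. Turning to the size of the separation, the blind forecast of 1.5 kcal/mol for the gap by which the cis lactone path would lie below the other, both barriers taken in electronic energy above the separated molecules at ωB97M-V/def2-TZVP//B3LYP-D3(BJ)/def2-SVP in the gas phase, came out 5.6 kcal/mol too large.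

Between the two, the trans lactone path is favoured over the cis lactone path, of the paths computed. In the calculation, the barrier in electronic energy above the separated molecules at ωB97M-V/def2-TZVP//B3LYP-D3(BJ)/def2-SVP in the gas phase of the cis lactone path lies 4.1 kcal/mol above that of the trans lactone path. Each optimised structure also carries a barrier from the method that produced it, and the barrier in electronic energy above the separated molecules at B3LYP-D3(BJ)/def2-SVP in the gas phase on the trans lactone path, 9.5 kcal/mol, is lower than that on the cis lactone path, 15.3 kcal/mol.

What of the two products? The same starting molecules end in two different lactones, and the calculation sets them side by side: the reaction energy in electronic energy between the separate, relaxed molecules of the two sides at ωB97M-V/def2-TZVP//B3LYP-D3(BJ)/def2-SVP in the gas phase on the trans lactone path, -39.9 kcal/mol, is lower than that on the cis lactone path, -37.4 kcal/mol.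

The saddle points come next, described through their bonds and atoms. By bond order is meant the Wiberg bond order in the IAO basis, by charge the IAO charge, at B3LYP-D3(BJ)/def2-SVP. How far have the two forming bonds come at each transition state? On average the two forming bonds stand at 40% of their change in bond order at the transition state of the trans lactone path, and on average the two forming bonds stand at 34% of their change in bond order at the transition state of the cis lactone path.

Where does each transition state stand between the starting molecules and the lactone? The transition state of the trans lactone path is central, while the transition state of the cis lactone path is early.

How evenly do the two forming bonds move? The synchronicity at the transition state of the cis lactone path, 0.81, is larger than that at the transition state of the trans lactone path, 0.71.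

That leaves the reacting atoms themselves. The two paths are about the same in the charge on C7 and the charge on C9, all at the transition state. C2 and O1 remain. At C2, the charge on C2 at the transition state of the cis lactone path, -0.37 e, is more positive than that at the transition state of the trans lactone path, -0.41 e. At O1, the charge on O1 at the transition state of the cis lactone path, -0.38 e, is more negative than that at the transition state of the trans lactone path, -0.32 e.

Does the charge on O1 at the transition state go along with the barrier here?

In this pair the lower barrier in electronic energy above the separated molecules at ωB97M-V/def2-TZVP//B3LYP-D3(BJ)/def2-SVP in the gas phase goes with the less negative charge on O1 at the transition state.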